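Student: If I quote a barrier for this formyl shift, how far does the number depend on the level I name with it?

Tutor: Let us begin with the structures. The reactant is `C[CH:3]([CH:7]=O)[C:5](O)=[C:4]=O`. C3 bears a methyl group, a hydrogen and the formyl carbon C7. Its other neighbour is C5, which carries a hydroxyl group and is doubly bonded to C4. C4 in turn is doubly bonded to an oxygen, so C5, C4 and that oxygen make up a cumulated unit at the end of the chain. In the product, `C/[CH:3]=[C:5](/O)[C:4](=O)[CH:7]=O`, the formyl group sits on C4. Reading the two drawings side by side, C3-C7 breaks and C7-C4 forms. C3-C5 rises to a double bond, and C5-C4 drops to a single bond. C4 keeps its oxygen and becomes a ketone carbon flanked by the aldehyde. At the saddle point the reacting atoms C3, C5, C4 and C7 form a ring of four atoms, with the formyl carbon passing from one end of the three-carbon unit to the other.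

The saddle point and the minima on both sides of it were optimised at B3LYP-D3(BJ)/def2-SVP; every other level is a single point on those geometries. Two questions are open. How high is the barrier at each level? And by how much does each differ from the value at the geometry's own level?

A convention comes before any energy: unless something else is named, an energy here is an electronic energy at B3LYP-D3(BJ)/def2-SVP in the gas phase, and a barrier is counted from the minimum at the reactant end of the path.

Now the barriers, one level after another: on the geometries optimised at B3LYP-D3(BJ)/def2-SVP, the saddle point's and those of the minima on both sides, the barrier in electronic energy above the minimum at the reactant end of the path in the gas phase comes to 48.9 kcal/mol at B3LYP-D3(BJ)/def2-SVP, 49.1 kcal/mol at B3LYP/def2-SVP, 53.3 kcal/mol at M06-2X/def2-TZVP and 53.1 kcal/mol at ωB97M-V/def2-TZVP.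

The reaction energies get a paragraph of their own. At the geometry's own level the step has a reaction energy in electronic energy between the minima at the two ends of the path at B3LYP-D3(BJ)/def2-SVP in the gas phase that comes to -8.4 kcal/mol. The single points that come next give a reaction energy in electronic energy between the minima at the two ends of the path at B3LYP/def2-SVP//B3LYP-D3(BJ)/def2-SVP in the gas phase that comes to -8.4 kcal/mol. Next stands a reaction energy in electronic energy between the minima at the two ends of the path at M06-2X/def2-TZVP//B3LYP-D3(BJ)/def2-SVP in the gas phase that comes to -6.7 kcal/mol. The remaining level yields a reaction energy in electronic energy between the minima at the two ends of the path at ωB97M-V/def2-TZVP//B3LYP-D3(BJ)/def2-SVP in the gas phase that comes to -6.4 kcal/mol.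

That leaves the shifts of the barrier, in the same order of levels. To start, in electronic energy in the gas phase, the change from B3LYP-D3(BJ)/def2-SVP to B3LYP/def2-SVP//B3LYP-D3(BJ)/def2-SVP moves the barrier, counted from the minimum at the reactant end of the path, by 0.2 kcal/mol, which counts as about the same. Next, in electronic energy in the gas phase, the change from B3LYP-D3(BJ)/def2-SVP to M06-2X/def2-TZVP//B3LYP-D3(BJ)/def2-SVP raises the barrier, counted from the minimum at the reactant end of the path, by 4.4 kcal/mol. Finally, in electronic energy in the gas phase, the change from B3LYP-D3(BJ)/def2-SVP to ωB97M-V/def2-TZVP//B3LYP-D3(BJ)/def2-SVP raises the barrier, counted from the minimum at the reactant end of the path, by 4.2 kcal/mol.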